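Let us stand at the board and take the drawing as it is. We have `N#Cc1cccc([C@H:6]2[CH:4]=[CH:3][CH2:7]2)c1`, a four-membered ring, and we walk around it atom by atom. C4 and C3 are the two alkene carbons, and each carries one hydrogen. C7 is a methylene end with two hydrogens and nothing else. C6 is the stereocentre as drawn: it carries one hydrogen and the aryl ring, and that aryl ring bears a cyano group in the meta position.

Now we write out the reaction, `N#Cc1cccc([C@H:6]2[CH:4]=[CH:3][CH2:7]2)c1>>N#Cc1cccc(/[CH:6]=[CH:4]/[CH:3]=[CH2:7])c1`. C6-C7 breaks. C6-C4 rises to a double bond, C3-C7 rises to a double bond, and C4-C3 drops to a single bond. Every bond of the four-membered ring is on that list. The aryl ring and the cyano group come through the drawn reaction unchanged.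

The same four bonds change on both paths, and we tell the paths apart by name. One path arrives at the E-alkene `[CH2:7]=[CH:3]/[CH:4]=[CH:6]/c1cccc(C#N)c1`, the other at the Z-alkene `[CH2:7]=[CH:3]/[CH:4]=[CH:6]\c1cccc(C#N)c1`. In the E-alkene the aryl ring and C3 lie on opposite sides of the double bond between C6 and C4. In the Z-alkene they lie on the same side.

What would someone with only these structures in hand think? The forecaster reasoned that the aryl group on C6 would turn either outward or inward as the ring opens. The forecaster thought that an inward turn would push the aryl group against C3 and the inner hydrogen on C7. It reasoned that an outward turn would avoid this and would let the aryl ring conjugate with the developing C6-C4 double bond. The forecaster judged that the meta cyano group would be too remote to alter this. The forecaster expected that the E-alkene path would have the lower barrier, and it guessed a definite figure for the gap.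

In the calculation, energies are given in electronic energy at ωB97M-V/def2-TZVP//B3LYP-D3(BJ)/def2-SVP in the gas phase, unless something else is named, and a barrier is counted from the reactant at its lowest located minimum. The blind forecast that the E-alkene path would have the lower barrier holds: the barrier in electronic energy above the reactant at its lowest located minimum at ωB97M-V/def2-TZVP//B3LYP-D3(BJ)/def2-SVP in the gas phase on the Z-alkene path, 39.4 kcal/mol, is higher than that on the E-alkene path, 31.8 kcal/mol. On the size of the gap, the blind forecast of 6.0 kcal/mol for the gap by which the E-alkene path would lie below the other, both barriers taken in electronic energy above the reactant at its lowest located minimum at ωB97M-V/def2-TZVP//B3LYP-D3(BJ)/def2-SVP in the gas phase, came out 1.6 kcal/mol too small, which counts as a hit.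

With both barriers on the board, the E-alkene path is favoured over the Z-alkene path, of the paths computed. The barrier in electronic energy above the reactant at its lowest located minimum at ωB97M-V/def2-TZVP//B3LYP-D3(BJ)/def2-SVP in the gas phase of the E-alkene path lies 7.6 kcal/mol below that of the Z-alkene path.

Next we look at the two transition states themselves, and we need one definition for that: the charges are IAO charges and the bond orders are of Wiberg's kind, in the IAO basis, at B3LYP-D3(BJ)/def2-SVP. How far along does each saddle point stand? In the optimised structures, the transition state is central in both paths.

Now we put our finger on C6 and C7, the two ends of the breaking bond. At these two carbons, the two paths are about the same in the charge on C6 and the charge on C7, all at the transition state.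

We leave the saddle points there and go on to the separate product molecules, the E-alkene and the Z-alkene. For this pair, the reaction energy in electronic energy between the separate, relaxed molecules of the two sides at ωB97M-V/def2-TZVP//B3LYP-D3(BJ)/def2-SVP in the gas phase on the Z-alkene path, -9.0 kcal/mol, is higher than that on the E-alkene path, -11.3 kcal/mol.

Let us put the barriers up a second time, now as they stand with the method that gave the geometries: the barrier in electronic energy above the reactant at its lowest located minimum at B3LYP-D3(BJ)/def2-SVP in the gas phase on the E-alkene path, 27.9 kcal/mol, is lower than that on the Z-alkene path, 35.3 kcal/mol.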